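The five-membered carbocycle of `CC(C)(C)O[C@H:2]1[CH:4]=[CH:6][CH:3]=[CH:7]1` carries two substituents on C2: a tert-butoxy group, bound through its oxygen, and the hydrogen H2. C2 is the only saturated carbon of the ring. Its two ring neighbours are C4 and C7, and each of them is one end of a double bond, C4-C6 on one side and C3-C7 on the other, with C6-C3 as the single bond that links the two.

In the product `CC(C)(C)O[C:2]1=[CH:4][CH:6]=[CH:3][CH2:7]1` the hydrogen has moved to the neighbouring carbon. H2-C2 breaks and H2-C7 forms, and C7 is now the saturated ring position. The drawn double bonds are relocated accordingly. C2-C4 rises to a double bond, and C4-C6 drops to a single bond. C6-C3 rises to a double bond, and C3-C7 drops to a single bond. The oxygen substituent, which stood on a saturated carbon in the starting material, thereby ends up on one terminus of the new diene unit. The whole step is `CC(C)(C)O[C@H:2]1[CH:4]=[CH:6][CH:3]=[CH:7]1>>CC(C)(C)O[C:2]1=[CH:4][CH:6]=[CH:3][CH2:7]1`.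

The saddle point for this hydrogen migration and the minima on either side of it were optimised at B3LYP-D3(BJ)/def2-SVP in the gas phase; every other level discussed below is a single-point evaluation on those structures. Two questions are open. How high is the barrier of this step? And by how much does that number differ when the energies are re-evaluated at the other levels? A convention is needed at this point: unless something else is named, an energy here is an electronic energy at B3LYP-D3(BJ)/def2-SVP in the gas phase, and a barrier is counted from the reactant at its lowest located minimum.

The dispersion correction can be taken by itself: at B3LYP-D3(BJ)/def2-SVP, in electronic energy, the D3(BJ) dispersion term raises the barrier, counted from the reactant at its lowest located minimum, by 1.2 kcal/mol. Next comes a change of both functional and basis set: in electronic energy in the gas phase, the change from B3LYP-D3(BJ)/def2-SVP to M06-2X/6-311+G(d,p)//B3LYP-D3(BJ)/def2-SVP moves the barrier, counted from the reactant at its lowest located minimum, by 0.3 kcal/mol, which counts as about the same. With the remaining basis set, in electronic energy in the gas phase, the change from B3LYP-D3(BJ)/def2-SVP to M06-2X/def2-TZVP//B3LYP-D3(BJ)/def2-SVP moves the barrier, counted from the reactant at its lowest located minimum, by 0.7 kcal/mol, which counts as about the same.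

What these comparisons show is limited to this one saddle point and these four levels, and they carry no judgement as to which value deserves trust. As for the barriers themselves, keeping the structures of the saddle point and of the minima on both sides as B3LYP-D3(BJ)/def2-SVP gave them, the barrier in electronic energy above the reactant at its lowest located minimum in the gas phase is 21.5 kcal/mol at B3LYP-D3(BJ)/def2-SVP, 20.3 kcal/mol at B3LYP/def2-SVP, 21.2 kcal/mol at M06-2X/6-311+G(d,p) and 20.9 kcal/mol at M06-2X/def2-TZVP.

The remaining question is what the migration returns in energy once H2 has arrived on C7. For the geometry's own level the calculation yields a -10.2 kcal/mol reaction energy in electronic energy between the separate, relaxed molecules of the two sides at B3LYP-D3(BJ)/def2-SVP in the gas phase. Omitting the dispersion term leaves a -11.6 kcal/mol reaction energy in electronic energy between the separate, relaxed molecules of the two sides at B3LYP/def2-SVP//B3LYP-D3(BJ)/def2-SVP in the gas phase. The third level has a -8.6 kcal/mol reaction energy in electronic energy between the separate, relaxed molecules of the two sides at M06-2X/6-311+G(d,p)//B3LYP-D3(BJ)/def2-SVP in the gas phase. The fourth level completes the set with a -9.2 kcal/mol reaction energy in electronic energy between the separate, relaxed molecules of the two sides at M06-2X/def2-TZVP//B3LYP-D3(BJ)/def2-SVP in the gas phase.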